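Question: how high is the barrier of the step `C=C/[CH:9]=[N+:1](/C)[O-:8].CN(C)[C:2]#[C:7]C>>C=C[C@@H:9]1[N:1](C)[O:8][C:2](N(C)C)=[C:7]1C`, and how far does that number differ from level to level on one set of geometries?

C9 carries a vinyl group and a hydrogen and is doubly bonded to N1. N1 bears a methyl group and O8, with the formal plus charge on N1 and the formal minus charge on O8. In the other partner, C2 carries the dimethylamino group and C7 carries a methyl group. Two bonds form, C9-C7 and O8-C2, and they close a five-membered ring in the product. C9-N1 drops to a single bond. C7-C2 is a triple bond on the left of the arrow and a double bond on the right. The step drawn here, read from left to right, is a 1,3-dipolar cycloaddition of a nitrone to an alkyne.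

At the saddle point the reacting atoms C9, N1, O8, C2 and C7 form a ring of five atoms. That saddle point and the minima on both sides were optimised at B3LYP-D3(BJ)/def2-SVP, and every other level here is a single point on those geometries. What does a change of level do to the barrier, and how high is the barrier at each level? What is the reaction energy at each of them?

Unless the sentence names something else, read every energy as electronic energy at B3LYP-D3(BJ)/def2-SVP in the gas phase and every barrier as measured from the complex of the two partners.

For a change of basis set alone, with B3LYP-D3(BJ)/def2-SVP as the reference, B3LYP-D3(BJ)/6-31G(d)//B3LYP-D3(BJ)/def2-SVP gives a barrier, counted from the complex of the two partners, that is 1.6 kcal/mol lower, in electronic energy in the gas phase. For a change of both functional and basis set, with B3LYP-D3(BJ)/def2-SVP as the reference, M06-2X/def2-TZVP//B3LYP-D3(BJ)/def2-SVP gives a barrier, counted from the complex of the two partners, that is 3.4 kcal/mol higher, in electronic energy in the gas phase. For the third functional in the series, with B3LYP-D3(BJ)/def2-SVP as the reference, ωB97X-D/def2-TZVP//B3LYP-D3(BJ)/def2-SVP gives a barrier, counted from the complex of the two partners, that is 4.1 kcal/mol higher, in electronic energy in the gas phase.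

As for the barriers themselves, the barrier in electronic energy above the complex of the two partners in the gas phase, always with the saddle point and the minima on both sides as optimised at B3LYP-D3(BJ)/def2-SVP, comes to 19.3 kcal/mol at B3LYP-D3(BJ)/def2-SVP, 17.7 kcal/mol at B3LYP-D3(BJ)/6-31G(d), 22.7 kcal/mol at M06-2X/def2-TZVP and 23.4 kcal/mol at ωB97X-D/def2-TZVP.

Now the reaction energies, in the same order of levels. The step as drawn has a reaction energy that comes to -34.5 kcal/mol between the minima at the two ends of the path, in electronic energy at B3LYP-D3(BJ)/def2-SVP in the gas phase. With the change of basis set, the calculation has a reaction energy that comes to -36.4 kcal/mol between the minima at the two ends of the path, in electronic energy at B3LYP-D3(BJ)/6-31G(d)//B3LYP-D3(BJ)/def2-SVP in the gas phase. The next level gives a reaction energy that comes to -37.3 kcal/mol between the minima at the two ends of the path, in electronic energy at M06-2X/def2-TZVP//B3LYP-D3(BJ)/def2-SVP in the gas phase. The series closes with a reaction energy that comes to -37.6 kcal/mol between the minima at the two ends of the path, in electronic energy at ωB97X-D/def2-TZVP//B3LYP-D3(BJ)/def2-SVP in the gas phase.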